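In `O[CH:3]=[O:6].C=[CH:1][O:5]N>>C=[CH:1][O:6][CH:3](O)[O:5]N`, the bonds to be made are O5-C3 and C1-O6, and the bond to be broken is C1-O5. In this step two carbon-oxygen bonds form, a carbon-oxygen bond breaks and a carbon-oxygen double bond becomes a single bond; the steps of its class, steps that start from two molecules, taken from a public data set and computed anew, all share this pattern of bonds between the same elements. The class takes in which changing bonds share an atom and leaves out all else in a structure; in size the members go up to 10 non-hydrogen atoms. One partner, `[O:6]=[CH:3]O`, is formic acid: its carbon C3 carries a hydrogen, a hydroxyl group and the doubly bonded oxygen O6. The other, `C=[CH:1][O:5]N`, is a hydroxylamine with a vinyl group on its oxygen: O5 stands between the amino nitrogen and C1, and C1 carries a hydrogen and is doubly bonded to the terminal methylene carbon. The oxygen O5 parts from the vinyl carbon as C1-O5 breaks, and it bonds to the carbon of formic acid as O5-C3 forms. C3-O6 drops to a single bond, and O6 takes up the vinyl carbon in the new bond C1-O6. At the saddle point, C1, O5, C3 and O6 form a ring of four atoms. In the product, C3 bears a hydrogen, the hydroxyl group and the two singly bonded oxygens O5 and O6, while C1 bears O6 where it bore O5. Counted from the separated molecules: electronic energies, gas phase, geometries from B3LYP-D3(BJ)/def2-SVP throughout. 65.4 kcal/mol at M06-2X/def2-TZVP, 64.3 kcal/mol at ωB97M-V/def2-TZVP: this step's barrier moves by -1.1 kcal/mol between the two. That move has a median of -2.1 kcal/mol in its class (102 steps computed alike) and runs from -3.4 kcal/mol to -1.1 kcal/mol in eight of ten: this step lies at the upper edge of that span. Take the barrier at M06-2X/def2-TZVP of a next step computed alike and add the median of its class; the barrier at ωB97M-V/def2-TZVP should lie within 1.3 kcal/mol of that: it held in eight of ten or more of these steps. Taken as it is, this step's barrier at M06-2X/def2-TZVP misses the one at ωB97M-V/def2-TZVP by 1.1 kcal/mol; the class's median added gives a sum of 63.3 kcal/mol, 1.0 kcal/mol away: within the allowance. The 102 steps counted include this step.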